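The bonds to make and the bonds to break go by the atom labels in `Cl[C:3]1=[CH:1][CH2:9][CH2:5][CH:8]=[CH:12]1.C[C:6]#[C:4]C>>Cl[c:3]1[cH:1][cH:9][cH:5][cH:8][cH:12]1.C/[CH:6]=[CH:4]\C`. As drawn, from left to right, this step is a transfer of two hydrogens from a cyclohexadiene to an alkyne, drawn as one step. New on the product side are H9-C6 and H5-C4; gone are H9-C9 and C5-H5. H9 passes from C9 to C6, and H5 passes from C5 to C4. On the left stands a six-membered ring with chlorine on it and the double bonds C3-C1 and C8-C12, beside a four-carbon alkyne with its triple bond C6-C4 between two methyl groups. On the right stand chlorobenzene and the cis alkene, drawn with its two methyl groups on the same side of C6-C4. C9 and C5 are neighbours in the ring, each a carbon with two hydrogens, and they are the two ring carbons outside the double bonds. C6 and C4 each start with a methyl group and no hydrogen, and each ends with one methyl group and one hydrogen. The chlorine sits on C3, with C1 standing between C3 and C9. The triple bond C6-C4 drops to a double bond. In chlorobenzene all six ring bonds are drawn alike, where the left side draws C9-C5, C9-C1, C5-C8 and C12-C3 as single bonds. Both levels are run on one set of geometries, from B3LYP-D3(BJ)/def2-SVP; a reaction energy is the difference between the separate, relaxed molecules of the two sides; the energies are electronic, in the gas phase. For this step the calculation gives a reaction energy of -47.5 kcal/mol at B3LYP-D3(BJ)/def2-SVP and of -43.5 kcal/mol at ωB97M-V/def2-TZVP: the reaction energy shifts by +4.0 kcal/mol. Within the class, over 46 counted steps, shifts run from +3.3 kcal/mol to +5.3 kcal/mol in eight cases of ten, with a median of +4.2 kcal/mol; not among those counted, this step lies inside that span. For a further step in this class, add 4.2 kcal/mol to the value at B3LYP-D3(BJ)/def2-SVP, and the result estimates that step's reaction energy at ωB97M-V/def2-TZVP, with a margin of 1.1 kcal/mol (how far that span reaches from its median); what the margin covers is the shift's spread among the counted steps, not the error of either level. This step by the rule: -47.5 kcal/mol plus 4.2 kcal/mol comes to -43.3 kcal/mol; at ωB97M-V/def2-TZVP the calculation gives -43.5 kcal/mol, 0.2 kcal/mol away, inside the margin; without the median shift the two values lie 4.0 kcal/mol apart.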